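How high is the barrier for the motion in this molecule? We put the drawing on the board and read it.

`c12O[C@@H:2]([CH:3]3[CH2:4][CH2:6][N:7]([C@@H:8](C)c4cc(ccc4OC(F)(F)F)F)[CH2:1][CH2:5]3)CCc2ccc(c1)[C@@H](C1CC1)[C@H](C)C(O)=O`

The atoms that move are C5-C1-N7-C6-C4-C3, and we trace them as a ring with N7 across from C3. The step is a piperidine ring passing out of its chair. We see C8 on N7, carrying a methyl group and an aryl ring with a trifluoromethoxy group and a fluorine, and we see C2 on C3, bearing the oxygen of a ring fused to a benzene ring. The chair is the one in which C8 on N7 is equatorial and C2 on C3 is axial. The path starts from this chair, which need not be the lower one. The two minima are a chair and a twist-boat. The origin of both geometries and energies is OrbMol v2, which is a neural network potential.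

The forecaster saw a ring starting with a handicap: C2, a branched carbon of the oxygen-containing ring, sat axial on C3 and pressed on the axial hydrogens of C1 and C6. C8 on N7 sat comfortably outward, and the forecaster charged it nothing at the start. For reference the forecaster took a parent ring of carbon alone and reasoned that a nitrogen in the ring would soften the torsions a little, which set the parent values slightly lower. As the ring twisted, the forecaster pictured C3 rotating to carry C2 toward an isoclinal or pseudo-equatorial place, releasing part of the axial burden. That relief was judged to help the end state more than the barrier, since only part of it would be felt at the transition region, where the branched C2 still eclipsed its neighbours. The group on N7 was thought to stay outward while nitrogen flattened a little, adding at most a small penalty from its methyl and aryl ring rubbing against the ring methylenes. The forecaster therefore looked for a barrier slightly below the parent value and a twist-boat sitting above the start by less than the parent gap.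

Now we turn to the calculation. The potential imitates ωB97M-V with def2-TZVPD. We follow the shape of the ring before anything else. The total pucker of the ring goes from 0.55 Å in the chair to 0.56 Å at the top of the barrier and to 0.74 Å in the twist-boat. At the top of the barrier the total of the bond angles around N7 comes to 342°; it is about 340° in the chair and about 340° in the twist-boat. Barriers count from the starting minimum, in gas-phase electronic energy. The ring makes a climb of 10.2 kcal/mol to the saddle point. One starting conformer stands behind the barrier. On the barrier the forecaster said 9.5 kcal/mol, which is 0.7 kcal/mol too low. Counted from the start, the final form is 5.8 kcal/mol higher. On the end minus the start the forecaster said 4.0 kcal/mol, which is 1.8 kcal/mol too low. The twist-boat faces a barrier of 4.4 kcal/mol for the way back. This is the first leg of a ring inversion; the way on to the other chair was not computed.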